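The bond to be made in `COC(=O)C[C:4]([N-:2][N+:5]#[C:6]C)=[O:7]>>COC(=O)C[c:4]1[n:2][n:5][c:6](C)[o:7]1` is C6-O7, which joins the carbonyl oxygen O7 to the nitrile carbon C6, and no bond is drawn as breaking outright. The reactant is a nitrile imine with an acyl group on its end nitrogen. N5 bears the formal positive charge and is triply bonded to C6, which carries a methyl group. N2 bears the formal negative charge and is bound to N5 and to the carbonyl carbon C4, whose double bond goes to O7. The remaining substituent on C4 is a methylene group, and this methylene carries a methyl ester group. O7, C4, N2, N5 and C6 make up an unbroken chain of five atoms, with O7 and C6 at its ends. As the chain closes, C4-O7 drops to a single bond, N2-C4 gains double-bond character, and C6-N5 gives up its triple bond. O7 now links C4 and C6 as the ring oxygen. The product carries no formal charges and holds a new five-membered ring of two carbons, two nitrogens and one oxygen.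

30 reactions that we have computed ourselves make up a card (a summary in numbers, counted over reactions of one class) of this reaction's class: each is, as drawn, a ring closure of an N-acyl nitrile imine to a 1,3,4-oxadiazole; they all start from a nitrile imine whose nitrile carbon bears a carbon group and whose end nitrogen bears an acyl group, an alkoxycarbonyl group or a carbonyl group with a group bound through sulfur. A barrier counts from the minimum at the reactant end of the path; all energies are electronic, at ωB97M-V/def2-TZVP//B3LYP-D3(BJ)/def2-SVP in the gas phase. The card's median barrier is 4.9 kcal/mol, and eight of ten of its barriers lie between 4.3 kcal/mol and 5.7 kcal/mol. Estimating each member by the median of all the others gives a mean absolute error of 0.6 kcal/mol, and 93% of the members come out within two kcal/mol. For this reaction the estimate, the median of the other members, is 4.9 kcal/mol. This reaction's own calculation finds a barrier of 4.8 kcal/mol. This barrier lies inside the span in which eight of ten of the card's barriers lie. At 0.1 kcal/mol too high, the estimate's miss is smaller than the card's mean error of 0.6 kcal/mol. At the saddle point, C6-O7 measures 2.26 Å to 2.33 Å in eight of ten of the card's reactions, 2.32 Å by the card's estimate and 2.32 Å in the calculation.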